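Notes to self on `C[C:8](=[CH2:9])[O:5][CH2:6]/[CH:1]=[CH:3]/Br>>C[C:8]([CH2:9][C@@H:3](Br)[CH:1]=[CH2:6])=[O:5]`. On seeing the structures the forecaster thought of a pericyclic reorganisation of six atoms that would pass through a chair. What the drawing itself says: the reactant `[CH2:9]=[C:8](C)[O:5][CH2:6]/[CH:1]=[CH:3]/Br` is an ether in which O5 links the carbon C8 to the methylene carbon C6. C8 carries a methyl group and a double bond to C9. C6 is joined to C1, and C1 is doubly bonded to C3, which bears the bromine. In the product `[CH2:6]=[CH:1][C@H:3](Br)[CH2:9][C:8](C)=[O:5]` the C9-C3 bond forms and the O5-C6 bond breaks. C8-O5 rises to a double bond, giving a ketone, and C6-C1 rises to a double bond as the new terminal alkene. C9-C8 drops to a single bond, and C1-C3 drops to a single bond. The six reacting atoms close a ring at the saddle point, and its shape is a chair.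

Now the forecaster's reasoning, kept short. The forecaster reasoned that the methyl group on C8 would stabilise the developing carbonyl and so bring the barrier down somewhat against an unsubstituted vinyl ether. The forecaster thought the bromine on C3 would spread some charge at the saddle point and would not get in the way of the approaching carbon. It reasoned that the chosen kind of geometry and single point should place the barrier a little below that of the parent ether. On geometry, the forecaster pictured a slightly dissociative saddle point, so the forming carbon-carbon contact was expected to be quite long and the carbon-oxygen bond was expected to be stretched but only partly cleaved. The forecaster argued that the bromine might delay bond formation and keep the new contact on the long side. The forecaster concluded that the saddle point would lie early, since the new bond should still be distant from its final length and the reaction should release free energy.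

On to the computed structure, geometry before energies. For reference, the ether bond starts from an O5-C6 distance of 1.42 Å at the reactant end of the path, and the new bond ends at a C9-C3 distance of 1.53 Å at the product end of the path. The optimised saddle point has a C9-C3 distance of 2.31 Å at the transition state. For this contact, the forecast of 2.25 Å for C9-C3 came out 0.06 Å too short, which counts as a hit. The ether linkage shows an O5-C6 distance of 1.91 Å. The forecast of 1.95 Å for O5-C6 came out 0.04 Å too long, which counts as a hit.

Next question: how far has each bond come? A convention to keep in mind: the bond orders are of Wiberg's kind, in the IAO basis and the charges are IAO charges, at B3LYP-D3(BJ)/def2-SVP. The saddle point shows a bond order of 0.33 for C9-C3 at the transition state and a bond order of 0.44 for O5-C6. Put as progress, C9-C3 has made 33% of its change in bond order, and O5-C6 has made 53% of its change in bond order. The calculation also finds that O5-C6 is further along than C9-C3 at the transition state, and the path runs in one stage. The remaining bonds of the ring show a bond order of 1.36 for C8-O5 at the transition state, a bond order of 1.38 for C6-C1 and a bond order of 1.47 for C9-C8, plus a bond order of 1.50 for C1-C3. As a single figure for the pair, on average the two forming and breaking bonds stand at 43% of their change in bond order. Where the saddle point sits on the path: the blind forecast that the transition state would be early does not hold: the transition state is central.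

Energies come at the end. The convention: energies are given in free energy (harmonic, 1 atm) at ωB97M-V/def2-TZVP//B3LYP-D3(BJ)/def2-SVP in the gas phase, unless something else is named, and a barrier is counted from the reactant at its lowest located minimum. The overall change from ether to ketone is a reaction energy in free energy (harmonic, 1 atm) between the separate, relaxed molecules of the two sides at ωB97M-V/def2-TZVP//B3LYP-D3(BJ)/def2-SVP in the gas phase that comes to -21.6 kcal/mol. Two checks on the medium: going from the gas phase to the SMD (solvation model based on density) continuum model of toluene at B3LYP-D3(BJ)/def2-SVP, in electronic energy, moves the barrier, counted from the reactant at its lowest located minimum, by 0.7 kcal/mol, which counts as about the same. With the other solvent, going from the gas phase to the SMD (solvation model based on density) continuum model of acetonitrile at B3LYP-D3(BJ)/def2-SVP, in electronic energy, lowers the barrier, counted from the reactant at its lowest located minimum, by 1.3 kcal/mol. Worth noting for later how the choice of functional matters: one hybrid functional gives a barrier in free energy (harmonic, 1 atm) above the reactant at its lowest located minimum at B3LYP-D3(BJ)/def2-TZVP//B3LYP-D3(BJ)/def2-SVP in the gas phase that comes to 27.1 kcal/mol. A range-separated one gives a barrier in free energy (harmonic, 1 atm) above the reactant at its lowest located minimum at ωB97X-D/def2-TZVP//B3LYP-D3(BJ)/def2-SVP in the gas phase that comes to 34.2 kcal/mol. The reference value for these notes is a barrier in free energy (harmonic, 1 atm) above the reactant at its lowest located minimum at ωB97M-V/def2-TZVP//B3LYP-D3(BJ)/def2-SVP in the gas phase that comes to 33.7 kcal/mol. Against that number, the blind forecast of 27.0 kcal/mol for the barrier in free energy (harmonic, 1 atm) above the reactant at its lowest located minimum at ωB97M-V/def2-TZVP//B3LYP-D3(BJ)/def2-SVP in the gas phase came out 6.7 kcal/mol too low.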